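The forecaster had what a chemist has before anything is weighed out: the structures, the bonds that change, the level and the medium, and no number from the calculation. The step as drawn is `COC(=O)[N:7]=[N+:9]=[N-:1].CC[C:5](C)=[CH2:3]>>CC[C@@:5]1(C)[N:7](C(=O)OC)[N:9]=[N:1][CH2:3]1`. The step drawn here, read from left to right, is a 1,3-dipolar cycloaddition of an azide to an alkene. Partner A is `COC(=O)[N:7]=[N+:9]=[N-:1]`, which bears N1, N7 and N9, and partner B is `[CH2:3]=[C:5](C)CC`, which bears C3 and C5.

Start with the drawing. N7 is the azide nitrogen that carries the ester group, N9 is the middle nitrogen of the chain and N1 is its far end. C3 is the methylene end of the alkene, and C5 carries a methyl group and an ethyl group. Two bonds form, N7-C5 and N1-C3, and they close a ring of five atoms: N7, N9, N1, C3 and C5. In the drawn product C5-C3 drops to a single bond and N7-N9 drops to a single bond. C5 has no hydrogen on it at either end of the step.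

The forecaster reasoned that the ester group on N7 would pull electron density out of the azide. It reasoned that the two alkyl groups on C5 would make the alkene the electron-rich partner. The main interaction should then be the filled orbital of the alkene feeding the empty orbital of the azide. The forecaster expected the filled orbital to be largest on C3 and the empty one to be largest on N1. It concluded that N1-C3 should be the shorter of the two forming bonds at the transition state. It reasoned that N7-C5 would stay noticeably longer, since it would join the substituted N7 to the fully substituted C5.

The barrier came next in that line of thought. The forecaster argued that bringing two molecules into one tight cyclic arrangement would cost a great deal of entropy. It judged that the ester group should ease the electronic part of the climb somewhat, and that the fully substituted C5 should make that part harder. The forecaster reasoned that one new bond would be well formed and the other only partly formed, with the alkene only partly pyramidalized. The forecaster concluded that the transition state would be central.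

Now the calculation. The path runs in one stage. The saddle point has N1-C3 measuring 2.14 Å at the transition state. The forecast of 2.10 Å for N1-C3 turned out 0.04 Å too short, which counts as a hit. The other new bond appears with N7-C5 measuring 2.25 Å. The forecast of 2.42 Å for N7-C5 turned out 0.17 Å too long. For scale, the finished ring has N1-C3 measuring 1.47 Å at the product end of the path and N7-C5 measuring 1.49 Å.

Distances alone leave the bonding open, so bond orders come in here. The charges are IAO charges and the bond orders are of Wiberg's kind, in the IAO basis, at B3LYP-D3(BJ)/def2-SVP. The two new bonds stand at a bond order of 0.37 for N1-C3 at the transition state and a bond order of 0.24 for N7-C5. The bonds that the partners brought with them stand at a bond order of 1.53 for C5-C3, a bond order of 1.34 for N7-N9 and a bond order of 2.14 for N9-N1. For the two new bonds, N1-C3 has covered 37% of the way to its product bond order, and N7-C5 has covered 26% of the way to its product bond order. The two forming bonds have made 31% of their change in bond order on average. On where the saddle point sits along the path, the blind forecast that the transition state would be central does not hold: this is an early transition state.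

Next, the electrons. Between the partners, partner A has taken up 0.17 e of charge at the transition state, and partner B has given up 0.17 e of charge at the transition state. Atom by atom, the calculation has 0.05 e on C5 at the reactant end of the path and 0.11 e on C5 at the transition state. The nitrogen of that same new bond carries -0.29 e on N7 at the reactant end of the path and -0.24 e on N7 at the transition state. The frontier orbitals to look at are the HOMO of partner B at -6.7 eV at B3LYP-D3(BJ)/def2-SVP and the LUMO of partner A at -1.5 eV at B3LYP-D3(BJ)/def2-SVP. The gap from the HOMO of partner B to the LUMO of partner A at B3LYP-D3(BJ)/def2-SVP, 5.2 eV, is smaller than the gap from the HOMO of partner A to the LUMO of partner B at B3LYP-D3(BJ)/def2-SVP, 8.6 eV.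

That leaves the energies. Energies are given in free energy (harmonic, 1 atm) at ωB97M-V/def2-TZVP//B3LYP-D3(BJ)/def2-SVP in the gas phase and a barrier is counted from the separated molecules, unless something else is named. Bending the azide into shape takes 24.2 kcal/mol of electronic energy to distort partner A into its transition-state shape at B3LYP-D3(BJ)/def2-SVP in the gas phase. The alkene needs 7.0 kcal/mol of electronic energy to distort partner B into its transition-state shape at B3LYP-D3(BJ)/def2-SVP in the gas phase. Then comes an electronic interaction energy of -19.2 kcal/mol between the two distorted partners at the transition state at B3LYP-D3(BJ)/def2-SVP in the gas phase. Across the whole step there is a reaction energy of -15.5 kcal/mol in free energy (harmonic, 1 atm) between the separate, relaxed molecules of the two sides at ωB97M-V/def2-TZVP//B3LYP-D3(BJ)/def2-SVP in the gas phase. The climb itself has two figures, and the first is a barrier that comes to 11.9 kcal/mol in electronic energy above the separated molecules at B3LYP-D3(BJ)/def2-SVP in the gas phase. The second is a barrier that comes to 32.6 kcal/mol in free energy (harmonic, 1 atm) above the separated molecules at ωB97M-V/def2-TZVP//B3LYP-D3(BJ)/def2-SVP in the gas phase. The blind forecast of 31.0 kcal/mol for the barrier in free energy (harmonic, 1 atm) above the separated molecules at ωB97M-V/def2-TZVP//B3LYP-D3(BJ)/def2-SVP in the gas phase turned out 1.6 kcal/mol too low, which counts as a hit.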